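The forecaster's first thought on seeing these structures was how their ends would pair up. Here they are, labels and all: `C[CH:5]=[N+:9]=[N-:7].CCO[C:4]1=[CH:2]CCC1>>CCO[C@@:4]12CCC[C@@H:2]1[C@H:5](C)[N:9]=[N:7]2`. The step drawn here, read from left to right, is a 1,3-dipolar cycloaddition of a diazo compound to an alkene. Partner A is `C[CH:5]=[N+:9]=[N-:7]`, which bears C5, N7 and N9, and partner B is `CCO[C:4]1=[CH:2]CCC1`, which bears C2 and C4.

Start with the drawing. What is bonded to what? C5 carries the methyl group and a hydrogen, and it is joined to the central nitrogen N9, which is joined to the terminal nitrogen N7. In the other molecule, C4 bears the ethoxy group and sits in a carbon ring of five atoms, doubly bonded to its ring neighbour C2. Which bonds must form? C5-C2 and N7-C4 are the new bonds, and a new ring of five atoms closes onto the old one. C2-C4 drops to a single bond, and so does C5-N9.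

Now, which end is which in the forecaster's reasoning? The forecaster reasoned that the ethoxy group should make C2 the nucleophilic end of the alkene and put the positive character on C4. It reasoned that C5 should be the nucleophilic end of the dipole and N7 the electrophilic end. And the pairing? The forecaster concluded that the new bonds would join nucleophile to nucleophile and electrophile to electrophile. It argued that the orbital overlap would then be mismatched, and it expected a barrier raised by that mismatch.

What about the geometry? The forecaster judged that the diazo carbon should be the more reactive terminus. It expected the new bond at C2 to be the more advanced one at the transition state, and it expected the bond from N7 to C4 to be longer. The forecaster guessed a central transition state. It also guessed one distance for each new bond and one figure for the barrier.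

Now to the calculation, one question at a time. Does a saddle point connect the two sides? The optimised structure has a single imaginary frequency of 465i cm-1. Along the path the bonds change in one stage.

How high does it stand? Unless something else is named, an energy here is an electronic energy with zero-point energy at PBE0-D3(BJ)/def2-TZVP on geometries from B3LYP-D3(BJ)/def2-SVP in the gas phase and a barrier is counted from the separated molecules. For the climb itself the calculation gives an 18.4 kcal/mol barrier at PBE0-D3(BJ)/def2-TZVP//B3LYP-D3(BJ)/def2-SVP in the gas phase, in electronic energy with zero-point energy, above the separated molecules. The blind forecast of 22.0 kcal/mol for the barrier in electronic energy with zero-point energy above the separated molecules at PBE0-D3(BJ)/def2-TZVP//B3LYP-D3(BJ)/def2-SVP in the gas phase proved 3.6 kcal/mol too high. Over the whole step, the energy balance is a -33.5 kcal/mol reaction energy at PBE0-D3(BJ)/def2-TZVP//B3LYP-D3(BJ)/def2-SVP in the gas phase, in electronic energy with zero-point energy, between the separate, relaxed molecules of the two sides.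

Where do the atoms sit at the top of the climb? Take the carbon-carbon contact, where the structure shows a C5-C2 distance of 2.26 Å at the transition state. The forecast of 2.20 Å for C5-C2 proved 0.06 Å too short, which counts as a hit. Next comes the nitrogen-carbon contact, with an N7-C4 distance of 2.37 Å. The forecast of 2.45 Å for N7-C4 proved 0.08 Å too long, which counts as a hit. For a yardstick, the closed ring has a C5-C2 distance of 1.55 Å at the product end of the path and an N7-C4 distance of 1.50 Å.

One further measure is needed for the last question. By bond order is meant the Wiberg bond order in the IAO basis, by charge the IAO charge, at B3LYP-D3(BJ)/def2-SVP. So, how far have the bonds come? Here the bond order of C5-C2 at the transition state, 0.33, is larger than that of N7-C4, 0.24. Among the bonds already present, the structure has a bond order of 1.29 for C5-N9 at the transition state, a bond order of 1.48 for C2-C4 and a bond order of 2.23 for N9-N7. In the motion across the saddle point, C5-C2 makes up 64% of the stretching of the two forming bonds in the imaginary mode, and N7-C4 makes up 36% of the stretching of the two forming bonds in the imaginary mode. On progress, C5-C2 stands at 34% of its change in bond order at the transition state, and N7-C4 stands at 26% of its change in bond order. The two forming bonds have made 30% of their change in bond order on average. The blind forecast that the transition state would be central does not hold: the saddle point is early.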